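Where on the way from ring to open chain does the saddle point of this step lie? I start with the drawing: `C[C:7]1=[CH:6][S:5][C@@H:1]1Br>>C/[C:7]([CH:6]=[S:5])=[CH:1]\Br`. The step drawn here, read from left to right, is a four-electron ring opening of a 2H-thiete.

I go through the ring atom by atom. The ring has four members. It holds C1, S5, C6 and C7. C1 carries the bromine and one hydrogen. C6 carries one hydrogen. C7 carries the methyl group. The bromine therefore sits directly on a reacting atom, and the methyl group sits on the neighbouring ring carbon.

Now the bonds. One bond breaks: S5-C1 breaks. No atom takes on a new partner. The rest is a shift within the same skeleton. S5-C6 rises to a double bond. C7-C1 rises to a double bond. C6-C7 drops to a single bond. I commit to that list.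

That leaves open questions. How long is the breaking bond at the top of the path? How far have the other three bonds moved by then? Does charge shift at the two ends of the breaking bond?

I take the length. I look at the breaking bond and find S5-C1 measuring 1.87 Å at the reactant end of the path, then S5-C1 measuring 2.44 Å at the transition state.

Next I need a measure of bonding. Charges are IAO charges and bond orders are Wiberg bond orders in the IAO basis, at B3LYP-D3(BJ)/def2-SVP. S5-C1 has covered 50% of the way to its product bond order at the transition state. I note S5-C1 with a bond order of 0.56. Two of the other bonds show S5-C6 with a bond order of 1.38 and C7-C1 with a bond order of 1.28. The remaining bond shows C6-C7 with a bond order of 1.51.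

I can now return to my opening question. The saddle point is central.

Now the charges, one end of the breaking bond at a time. The sulfur end has 0.12 e on S5 at the reactant end of the path, then -0.04 e on S5 at the transition state. The carbon end has -0.20 e on C1 at the reactant end of the path, then -0.14 e on C1 at the transition state.

Does the path pause anywhere on the way up? The path runs in one stage.

Only the energy remains: how high is the climb, and where does the step end? Here the level is ωB97M-V/def2-TZVP//B3LYP-D3(BJ)/def2-SVP in the gas phase, energies are told in enthalpy and a barrier is measured from the minimum at the reactant end of the path, save where something else is named. The climb comes out as a 25.5 kcal/mol barrier at ωB97M-V/def2-TZVP//B3LYP-D3(BJ)/def2-SVP in the gas phase, in enthalpy, above the minimum at the reactant end of the path. For the end of the step I get a -0.3 kcal/mol reaction energy at ωB97M-V/def2-TZVP//B3LYP-D3(BJ)/def2-SVP in the gas phase, in enthalpy, between the minima at the two ends of the path.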